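`C[C:5](=[CH2:1])[CH-:2][N+:9](c1ccc(C#N)cc1)=[CH2:3]>>C[C:5]1=[CH:2][N:9](c2ccc(C#N)cc2)[CH2:3][CH2:1]1`

`C[C:5](=[CH2:1])[CH-:2][N+:9](c1cccc([N+](=O)[O-])c1)=[CH2:3]>>C[C:5]1=[CH:2][N:9](c2cccc([N+](=O)[O-])c2)[CH2:3][CH2:1]1`

The two reactions shown share their class: either one, taken from left to right as drawn, is a 1,5-electrocyclisation of a C-vinyl azomethine ylide.

Same in both: a chain of five reacting atoms, running C1, C5, C2, N9, C3, with a methyl group on C5. On the left-hand side of the 4-cyanophenyl member and of the 3-nitrophenyl member, this chain is open. C1 is a methylene end double-bonded to C5, and C2 carries a formal minus charge and has single bonds to C5 and N9. N9 carries a formal plus charge and is double-bonded to C3, the other methylene end. The right-hand side of each member is a five-membered ring holding one nitrogen.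

C3-C1 forms, the one new bond, and it joins the two ends of the chain. C2-C5 rises to a double bond. N9-C3 drops to a single bond, and C5-C1 drops to a single bond. The formal charges on C2 and N9 are gone.

The one change from member to member is the aryl group on N9, and it stands on N9 on both sides. N9 is an atom whose bonds change, so the aryl carbon bound to it is next to a reacting atom. In the 4-cyanophenyl member the cyano group sits on the aryl carbon opposite that one. In the 3-nitrophenyl member the nitro group sits on an aryl carbon with one ring atom between it and that carbon.

Two reaction energies within 1.0 kcal/mol of each other are too close to call; otherwise the more negative one is named as the lower; structures are not part of the comparison: reactants and products are the gas-phase ones in both media; only the medium changes; the reaction energies stay electronic and at B3LYP-D3(BJ)/def2-SVP; both reaction energies are defined alike: the difference between the reactant and the product, each at its lowest located minimum, with the left-hand side subtracted.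

The 4-cyanophenyl member's reaction energy in the gas phase amounts to -49.7 kcal/mol, the 3-nitrophenyl member's to -48.6 kcal/mol: a difference of 1.1 kcal/mol, and the 4-cyanophenyl member lies lower.

In a conductor-like polarizable continuum model of toluene the 4-cyanophenyl member shows a reaction energy of -50.1 kcal/mol, the 3-nitrophenyl member one of -48.4 kcal/mol; the 4-cyanophenyl member's reaction energy is the lower of the two, by 1.7 kcal/mol.

Run the 3-nitrophenyl member's reaction forwards and the 4-cyanophenyl member's backwards, on paper: the energy of that exchange is the 3-nitrophenyl member's reaction energy less the 4-cyanophenyl member's.

Putting the conductor-like model of toluene in place of the gas phase shifts the 4-cyanophenyl member's reaction energy by -0.4 kcal/mol and the 3-nitrophenyl member's by +0.2 kcal/mol; the difference reads +1.1 kcal/mol in the gas phase and +1.7 kcal/mol in the conductor-like model of toluene and so changes by 0.6 kcal/mol.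

Within the class (122 counted pairs from 78 reactions), a reaction energy shifts by 0.9 kcal/mol in the median, a difference by 0.4 kcal/mol (sizes only); eight in ten differences change by 0.7 kcal/mol at most; of 107 pairs with a lower member in the gas phase, that member is still the lower in the conductor-like model of toluene in 100, the other one in none, and the call is too close in 7; this pair was itself counted.

Looking ahead to the next pair of this class, the difference in the conductor-like model of toluene can be put equal to the one in the gas phase, a rule that is off by 0.7 kcal/mol or less eight times out of ten; the lower member stays the lower in 100 of 107 pairs that can be ranked; the 0.4 kcal/mol of a difference compares with 0.9 kcal/mol for a reaction energy on its own: at least double; the 0.7 kcal/mol reflects how the differences scatter, not how accurate the continuum model is.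

Held against that rule, this pair's difference changes by 0.6 kcal/mol, within the rule's 0.7 kcal/mol; in the gas phase as in the conductor-like model of toluene, the lower reaction energy belongs to the 4-cyanophenyl member.

How often such an estimate holds was counted on some computed cases of the class; for further cases it may hold less often.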